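A: The problem. Take the rearrangement `C/[N:9]=[C:8](\C)[CH:6]([NH2:2])[CH2:1]C>>[H]/[N:2]=[CH:6]/[C:8](C)([NH:9]C)[CH2:1]C`. How high is the barrier, and how long are the four forming and breaking bonds C1-C8, N9-H2, C6-C1 and N2-H2 at the transition state? On the convention wanted: what follows is electronic energy at B3LYP-D3/TZVP in the gas phase wherever nothing else is named, with each barrier counted from the reactant as the data set optimised it on its own.
The saddle point and the energies, at B3LYP-D3/TZVP, come from the RGD1 data set, which assigned the saddle point to this reaction with a trained classifier and reports no path followed from it at a DFT level; ours, on the data set's geometries, are the bond orders and charges, at B3LYP-D3(BJ)/def2-SVP.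

B: Read the structures for me.

A: In the reactant C6 carries the amino nitrogen N2, the ethyl group through C1, and the imine carbon C8. C8 is double-bonded to N9, which bears a methyl group. In the product the ethyl group sits on C8, the former H2 sits on N9, and N2 is an imine nitrogen on C6.

B: Which bonds does that make?

A: C6-C1 breaks and C1-C8 forms. N2-H2 breaks and N9-H2 forms. C6-N2 rises to a double bond and C8-N9 drops to a single bond.

B: What kind of transition state holds all of that?

A: The reacting atoms C1, C6, N2, H2, N9 and C8 form a ring of six atoms. One molecule stands on each side.

B: Where do the ethyl carbon and the hydrogen stand at the saddle point?

A: The calculation gives lengths of 1.85 Å for C1-C8 and 1.82 Å for N9-H2 and 2.28 Å for C6-C1 and 1.05 Å for N2-H2 at the transition state.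

B: Lengths of different kinds of bond are awkward to set side by side. What do we use for how far each has changed?

A: Bond orders: the charges are IAO charges and the bond orders are of Wiberg's kind, in the IAO basis, at B3LYP-D3(BJ)/def2-SVP on the data set's geometries.

B: Then the carbon shift. How far have its two bonds come?

A: By the calculation, C6-C1 has made 77% of its change in bond order at the transition state, and C1-C8 has made 57% of its change in bond order.

B: And the hydrogen transfer?

A: There N2-H2 has made 18% of its change in bond order, and N9-H2 has made 14% of its change in bond order.

B: How do the two halves compare?

A: C1-C8 is further along than N2-H2 at the transition state. For the whole set the calculation gives a synchronicity of 0.59 at the transition state.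

B: What of the two carbon-nitrogen bonds?

A: The calculation finds a bond order of 1.52 for C6-N2 at the transition state and a bond order of 1.33 for C8-N9.

B: Does the migrating carbon carry charge?

A: The calculation puts a charge of -0.26 e on C1.

B: Now the height.

A: The calculation gives a barrier of 55.4 kcal/mol in electronic energy at B3LYP-D3/TZVP in the gas phase (above the reactant as the data set optimised it on its own).

B: How do the two sides stand to each other?

A: The calculation gives a reaction energy in electronic energy at B3LYP-D3/TZVP in the gas phase (between the molecules of the two sides, each as the data set optimised it on its own) that comes to 3.9 kcal/mol.

B: And the way back?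

A: It has a reverse barrier of 51.5 kcal/mol in electronic energy at B3LYP-D3/TZVP in the gas phase (above the product as the data set optimised it on its own).

The answer: a barrier of 55.4 kcal/mol in electronic energy at B3LYP-D3/TZVP in the gas phase (above the reactant as the data set optimised it on its own); C1-C8 at 1.85 Å and N9-H2 at 1.82 Å and C6-C1 at 2.28 Å and N2-H2 at 1.05 Å at the transition state.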